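Let us put on the board what the forecaster had in front of it: the drawn reaction, `COC(=O)[C:8]([C:3](F)=[CH2:7])=[N+:1]=[N-:6]>>COC(=O)[C:8]1=[C:3](F)[CH2:7][N:6]=[N:1]1`, together with the bonds that change, the level and the medium. It had no number from the calculation, neither an energy nor a distance, and it had no picture of the saddle point.

We read the drawing together. C8 carries the ester group and the diazo unit, with N1 attached to C8 and N6 at the terminal position. C8 is also joined to C3, which bears the fluorine and a double bond to the methylene carbon C7. Across the arrow C7-N6 forms and closes the ring. C7-C3 and N1-C8 drop to single bonds and C3-C8 rises to a double bond. The product is a five-membered ring that keeps the ester group and the fluorine, and it has one saturated carbon.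

As drawn, from left to right, this step is a 1,5-electrocyclisation of a vinyldiazo compound to a 3H-pyrazole.

Now we retell the forecaster's reasoning. The forecaster reasoned that the ester group on C8 would ease the reactant by spreading charge, and that this should raise the barrier somewhat. The forecaster thought the fluorine on C3 would make C7 a little more nucleophilic toward N6, and that this would push slightly the other way. The forecaster judged that locking the chain and losing conjugation at C8 should add to the cost. It concluded with a single figure for the barrier in free energy.

The forecaster pictured one closure in which the pi bonds would reorganise as the new bond formed. It reasoned that C7 and N6 belonged to one delocalised system, so the gap between them at the transition state should be neither nearly bonded nor barely interacting. The forecaster judged that this gap would fix a definite length for C7-N6 and would place the transition state in the central region.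

With that on the board, we turn to the calculation. The level is M06-2X/def2-TZVP//B3LYP-D3(BJ)/def2-SVP in the gas phase and the energies are given in free energy (harmonic, 1 M), unless something else is named; a barrier is counted from the minimum at the reactant end of the path. Beside the arrow we write a 1.6 kcal/mol reaction energy in free energy (harmonic, 1 M) between the minima at the two ends of the path at M06-2X/def2-TZVP//B3LYP-D3(BJ)/def2-SVP in the gas phase.

What about the climb between the two ends? We write up a barrier in free energy (harmonic, 1 M) above the minimum at the reactant end of the path at M06-2X/def2-TZVP//B3LYP-D3(BJ)/def2-SVP in the gas phase that comes to 34.7 kcal/mol. The blind forecast of 17.0 kcal/mol for the barrier in free energy (harmonic, 1 M) above the minimum at the reactant end of the path at M06-2X/def2-TZVP//B3LYP-D3(BJ)/def2-SVP in the gas phase was 17.7 kcal/mol too low.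

What does the top of that climb look like? In the calculation it is a saddle point with a single imaginary frequency of 495i cm-1. Our attention goes to the new bond, where the optimised structure has C7-N6 measuring 2.14 Å at the transition state. The forecast of 2.20 Å for C7-N6 was 0.06 Å too long, which counts as a hit. Then the ring is shut, with C7-N6 measuring 1.47 Å at the product end of the path.

Is there anything on the way between those two geometries that we should mark on the board? The path runs in one stage.

How far have the bonds come at the top? We need the bond orders for that. Bond orders are Wiberg bond orders in the IAO basis and charges are IAO charges, at B3LYP-D3(BJ)/def2-SVP. On the board go C7-N6 with a bond order of 0.47 at the transition state and C3-C8 with a bond order of 1.32. Beside them we write C7-C3 with a bond order of 1.38 and N1-N6 with a bond order of 2.13. For the new bond we can also state the progress: C7-N6 has made 44% of its change in bond order. The blind forecast that the transition state would be central holds: the saddle point is central.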